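How high is the barrier of the step `C1(C[N:5]2CCCCC2)=C[C@@H](OC)OCC1=O.[Br:7][CH2:2]C=C>>C1[C@H](OCC(=O)C=1C[N+:5]1([CH2:2]C=C)CCCCC1)OC.[Br-:7]`, and which numbers can stand for it?

The substrate holds two six-membered rings, a saturated one and one that bears a ketone, a ring double bond and a methoxy group. N5 belongs to the saturated ring and carries three carbons: two ring carbons and a methylene carbon, which links it to the alkene carbon next to the ketone. C2 carries Br7, two hydrogens and a vinyl group. N5-C2 forms and C2-Br7 breaks. In the product N5 bears a formal positive charge and four carbons, and Br7 stands alone as bromide.

As drawn, the step is an SN2 attack on an alkyl halide by a tertiary amine.

Three questions are open. How high is this one saddle point? What does the number become in another kind of energy? From which zero is it counted?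

The zero is the separate molecules, in gas-phase electronic energy, unless said otherwise. The source of both energies and geometries is OrbMol v2 (a neural network potential).

For the saddle point between the substrate and the allyl bromide, the calculation returns a barrier that comes to 22.4 kcal/mol in electronic energy above the isolated molecules. The barrier belongs to one starting conformer.

The next kind of energy on hand is free energy, with a special treatment of soft vibrations. The treatment of low modes after Grimme gives each vibration an entropy between that of a harmonic oscillator and that of a free rotor, and the softer the vibration, the closer to the rotor, while zero-point energy and enthalpy stay harmonic. The same saddle point then carries a barrier that comes to 37.0 kcal/mol in free energy (298 K, 1 atm, low modes after Grimme) above the isolated molecules. The barrier from the isolated molecules rises by 14.6 kcal/mol once free energy replaces electronic energy.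

Now the zero of the count. Two zeros are open to a pair of partners: the separated molecules, or the pair that they form on the reactant side. Back in electronic energy, the second zero gives a barrier that comes to 28.1 kcal/mol in electronic energy above the partners' complex. From the two partners' complex the electronic barrier is 5.7 kcal/mol higher than from the isolated molecules. In free energy, the same zero gives a barrier that comes to 30.2 kcal/mol in free energy above the complex of the two partners. The potential approximates ωB97M-V with def2-TZVPD.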